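`C[N:1]([C:8](c1cccc([N+](=O)[O-])c1)=[O:4])[SiH:5](C)C>>C/[N:1]=[C:8](\c1cccc([N+](=O)[O-])c1)[O:4][SiH:5](C)C`

`C[N:1]([CH:8]=[O:4])[SiH:5](C)C>>C/[N:1]=[CH:8]/[O:4][SiH:5](C)C`

As drawn, from left to right, either reaction is a 1,3-shift of a silyl group from nitrogen to oxygen.

Both reactions share one reacting core. N1 carries a methyl group and a dimethylsilyl group, whose silicon atom Si5 also holds one hydrogen, and N1 is bonded to the carbonyl carbon C8, which is double-bonded to O4. Each reactant is an amide with silicon on its nitrogen. In the same step, in both reactions, the new bond Si5-O4 forms and Si5-N1 breaks; N1-C8 rises to a double bond and C8-O4 drops to a single bond. Si5 keeps its two methyl groups and its hydrogen, and N1 keeps its methyl group.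

The one group that is changed is the substituent on C8. In the 3-nitrophenyl member, C8 bears a benzene ring with a nitro group meta to the ring carbon bonded to C8, and the reactant is a benzamide. In the hydrogen member, C8 bears a single hydrogen atom, and the reactant is a formamide. The changed group sits directly on C8, which is the neighbour of both N1 and O4, the atoms whose bonds to Si5 break and form. C8 has no bond to Si5 at either end of the reaction. Each product is a silyl imidate, with the dimethylsilyl group on O4 and the substituent still on C8.

Electronic energy and the level B3LYP-D3(BJ)/def2-SVP apply to every barrier here; one set of geometries, from the gas phase, serves both media; a barrier means, for both members, the height above the reactant at its lowest located minimum; at 1.0 kcal/mol or less a gap counts as too close to call.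

In the gas phase the barrier is 14.9 kcal/mol for the 3-nitrophenyl member and 20.0 kcal/mol for the hydrogen member; between the two lies a gap of 5.1 kcal/mol, the 3-nitrophenyl member being the lower.

The 3-nitrophenyl member comes to a barrier of 15.7 kcal/mol in a conductor-like polarizable continuum model of acetonitrile, the hydrogen member to one of 19.8 kcal/mol; the 3-nitrophenyl member's is the lower by 4.1 kcal/mol.

The barriers move by +0.8 kcal/mol for the 3-nitrophenyl member and by -0.2 kcal/mol for the hydrogen member between the gas phase and the conductor-like model of acetonitrile; the gap between the two, counted as the hydrogen member's barrier less the 3-nitrophenyl member's, changes from +5.1 kcal/mol to +4.1 kcal/mol, by 1.0 kcal/mol.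

Among 244 counted pairs that 171 reactions of the class form, by size, the median move is 0.8 kcal/mol for a barrier and 0.2 kcal/mol for a gap, and eight gaps of ten move by 0.5 kcal/mol or less; among the 162 pairs with a called gap in the gas phase the order is the same in the conductor-like model of acetonitrile for 152, the other way round for none and too close to call for 10; the count takes in this pair too.

When a further pair of the class is taken up, take the gap in the gas phase as the estimate of the gap in the conductor-like model of acetonitrile, usually to within 0.5 kcal/mol; a barrier by itself moves by 0.8 kcal/mol in the median, at least twice as far as a gap (0.2 kcal/mol); these numbers are on the change of medium alone, not on how true the continuum model is.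

Here the gap moves by 1.0 kcal/mol, which is beyond the allowance of 0.5 kcal/mol; the 3-nitrophenyl member has the lower barrier in the gas phase and in the conductor-like model of acetonitrile alike: the order holds.

How often such an estimate holds was counted on some computed cases of the class; for further cases it may hold less often.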